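`O=[C:9]=[C:6](Cl)Cl.CC(C)([N+](=O)[O-])[C:1]#[CH:3]`

We have two bonds to make, C6-C1 and C9-C3, and here they are on the board: `O=[C:9]=[C:6](Cl)Cl.CC(C)([N+](=O)[O-])[C:1]#[CH:3]>>CC(C)([N+](=O)[O-])[C:1]1=[CH:3][C:9](=O)[C:6]1(Cl)Cl`. No bond breaks as drawn. C6-C9 drops to a single bond, and C3-C1, drawn triple on the left, is drawn double on the right. As drawn, from left to right, this step is a [2+2] cycloaddition of a ketene with an alkyne to a cyclobutenone. C9 keeps its oxygen, C6 keeps both chlorines, and C1 still carries the carbon with the two methyl groups and the nitro group. The new ring holds C1, C3, C9 and C6.

What do we want to know? How high is the barrier of this step, and from which starting point do we count it? How far does the number move when we change the level of theory on the same geometries, and how far when we change the medium? Where does the step end up?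

We need a convention on the board: unless something else is named, an energy here is an electronic energy at ωB97M-V/def2-TZVP on geometries from B3LYP-D3(BJ)/def2-SVP in the gas phase and a barrier is counted from the separated molecules. In the calculation, the step has a barrier of 17.4 kcal/mol at ωB97M-V/def2-TZVP//B3LYP-D3(BJ)/def2-SVP in the gas phase, in electronic energy, above the separated molecules.

The separated molecules are one starting point. From the other one the calculation finds a barrier of 21.9 kcal/mol at ωB97M-V/def2-TZVP//B3LYP-D3(BJ)/def2-SVP in the gas phase, in electronic energy, above the complex of the two partners.

We can read the distance between the two starting points at the level of the geometries too. Counted from the complex of the two partners the barrier in electronic energy at B3LYP-D3(BJ)/def2-SVP in the gas phase is 7.1 kcal/mol higher than counted from the separated molecules. One caution: in a basis of this size each partner borrows the other's basis functions once the two are close, which lowers the complex and the transition state by a few kcal/mol against the separated molecules (basis-set superposition).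

Now we hold the geometries still and change only the level of theory. Across the board, the barrier in electronic energy above the separated molecules in the gas phase, always with the saddle point and the minima on both sides as optimised at B3LYP-D3(BJ)/def2-SVP, comes to 10.3 kcal/mol at B3LYP-D3(BJ)/def2-SVP, 16.8 kcal/mol at B3LYP/6-31G(d), 13.0 kcal/mol at B3LYP-D3(BJ)/def2-TZVP, 7.8 kcal/mol at PBE0-D3(BJ)/def2-SVP and 17.4 kcal/mol at ωB97M-V/def2-TZVP.

We set each entry against the level that made the geometries. On the board we note that set against B3LYP-D3(BJ)/def2-SVP, B3LYP/6-31G(d)//B3LYP-D3(BJ)/def2-SVP raises the barrier, counted from the separated molecules, by 6.5 kcal/mol; both barriers are in electronic energy in the gas phase. Beside it we write that set against B3LYP-D3(BJ)/def2-SVP, B3LYP-D3(BJ)/def2-TZVP//B3LYP-D3(BJ)/def2-SVP raises the barrier, counted from the separated molecules, by 2.7 kcal/mol; both barriers are in electronic energy in the gas phase. The third line reads the same way: set against B3LYP-D3(BJ)/def2-SVP, PBE0-D3(BJ)/def2-SVP//B3LYP-D3(BJ)/def2-SVP lowers the barrier, counted from the separated molecules, by 2.5 kcal/mol; both barriers are in electronic energy in the gas phase.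

Last we turn to the medium, at the level of the geometries. For one solvent, the barrier, counted from the separated molecules, falls by 1.2 kcal/mol on the way from the gas phase into a conductor-like polarizable continuum model of toluene, at B3LYP-D3(BJ)/def2-SVP, in electronic energy, and with its second model the barrier, counted from the separated molecules, falls by 2.4 kcal/mol on the way from the gas phase into the SMD (solvation model based on density) continuum model of toluene, at B3LYP-D3(BJ)/def2-SVP, in electronic energy. For the other solvent, the barrier, counted from the separated molecules, falls by 2.4 kcal/mol on the way from the gas phase into a conductor-like polarizable continuum model of acetonitrile, at B3LYP-D3(BJ)/def2-SVP, in electronic energy, and with its second model the barrier, counted from the separated molecules, falls by 4.1 kcal/mol on the way from the gas phase into the SMD (solvation model based on density) continuum model of acetonitrile, at B3LYP-D3(BJ)/def2-SVP, in electronic energy.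

Where does the step lead? The calculation gives a reaction energy of -51.3 kcal/mol at ωB97M-V/def2-TZVP//B3LYP-D3(BJ)/def2-SVP in the gas phase, in electronic energy, between the minima at the two ends of the path. The same path has a reaction energy of -52.4 kcal/mol at B3LYP-D3(BJ)/def2-SVP in the gas phase, in electronic energy, between the minima at the two ends of the path.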